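How high is the barrier of this step, and what exactly does that number mean?

Start with the drawing, `CC[C:7]1=[CH:5][CH2:8][N:4]=[N:3][C@@H:9]1C>>CC/[C:7]([CH:5]=[CH2:8])=[CH:9]\C.[N:4]#[N:3]`, and look at what sits on the reacting atoms. The ring has six atoms. C7 carries an ethyl group and C9 carries a methyl group, and C9 is a stereocentre. C5 carries one hydrogen and C8 carries two. N3 and N4 carry no substituent and are joined by a double bond, with N3 bonded to C9 and N4 bonded to C8. On the right side of the arrow, C8-N4 and C9-N3 break, C8-C5 rises to a double bond, C7-C9 rises to a double bond, and C5-C7 drops to a single bond. N3-N4 is now the triple bond of dinitrogen.

As drawn, from left to right, this step is a retro-Diels-Alder loss of dinitrogen from a 3,6-dihydropyridazine to a diene.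

Before any calculation, a forecaster looked at these structures. The forecaster reasoned that both carbon-nitrogen bonds would break in concert. The forecaster expected the ethyl and methyl groups to stabilize the developing diene and to lower the barrier relative to an unsubstituted ring. The forecaster reasoned that two carbon-nitrogen single bonds and a nitrogen-nitrogen double bond would be traded for a triple bond and two conjugated carbon-carbon pi bonds. The forecaster thought the stability of that triple bond would drive the reaction.

Now for the height of the climb. What follows is electronic energy at ωB97M-V/def2-TZVP on geometries from B3LYP-D3(BJ)/def2-SVP in the gas phase wherever nothing else is named, with each barrier counted from the reactant at its lowest located minimum. The calculation finds a barrier in electronic energy above the reactant at its lowest located minimum at ωB97M-V/def2-TZVP//B3LYP-D3(BJ)/def2-SVP in the gas phase that comes to 12.5 kcal/mol. As for that climb, the blind forecast of 30.0 kcal/mol for the barrier in electronic energy above the reactant at its lowest located minimum at ωB97M-V/def2-TZVP//B3LYP-D3(BJ)/def2-SVP in the gas phase came out 17.5 kcal/mol too high.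

Every figure in the next lines belongs to one and the same saddle point, and you can picture them as rungs of a ladder. Zero-point energy is the vibrational energy that a molecule keeps even in its lowest state. The next rung is a barrier in electronic energy with zero-point energy above the reactant at its lowest located minimum at ωB97M-V/def2-TZVP//B3LYP-D3(BJ)/def2-SVP in the gas phase that comes to 10.5 kcal/mol. One rung on stands a barrier in enthalpy above the reactant at its lowest located minimum at ωB97M-V/def2-TZVP//B3LYP-D3(BJ)/def2-SVP in the gas phase that comes to 10.7 kcal/mol. After that comes a barrier in free energy (harmonic, 1 atm) above the reactant at its lowest located minimum at ωB97M-V/def2-TZVP//B3LYP-D3(BJ)/def2-SVP in the gas phase that comes to 10.5 kcal/mol. Then the low modes get their own treatment, and the calculation arrives at a barrier in free energy (low modes after Grimme, 1 atm) above the reactant at its lowest located minimum at ωB97M-V/def2-TZVP//B3LYP-D3(BJ)/def2-SVP in the gas phase that comes to 10.3 kcal/mol. The standard state is the last rung, where we meet a barrier in free energy (harmonic, 1 M) above the reactant at its lowest located minimum at ωB97M-V/def2-TZVP//B3LYP-D3(BJ)/def2-SVP in the gas phase that comes to 10.5 kcal/mol. Beside it stands a barrier in free energy (low modes after Grimme, 1 M) above the reactant at its lowest located minimum at ωB97M-V/def2-TZVP//B3LYP-D3(BJ)/def2-SVP in the gas phase that comes to 10.3 kcal/mol.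

That leaves the question of where the step leads. Across the whole step, the computed result is a reaction energy in electronic energy between the minima at the two ends of the path at ωB97M-V/def2-TZVP//B3LYP-D3(BJ)/def2-SVP in the gas phase that comes to -35.3 kcal/mol. Next comes a reaction energy in electronic energy between the separate, relaxed molecules of the two sides at ωB97M-V/def2-TZVP//B3LYP-D3(BJ)/def2-SVP in the gas phase that comes to -35.4 kcal/mol. A third figure for this step is a reaction energy in electronic energy between the minima at the two ends of the path at B3LYP-D3(BJ)/def2-SVP in the gas phase that comes to -31.7 kcal/mol. The blind forecast of -55.0 kcal/mol for the reaction energy in electronic energy between the separate, relaxed molecules of the two sides at ωB97M-V/def2-TZVP//B3LYP-D3(BJ)/def2-SVP in the gas phase came out 19.6 kcal/mol too low.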